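`CC(=O)OCC1(C)C[C:6](=[O+:7][O-:3])C1`

How close does O3 come to C6 at the top of the climb? The step as drawn is `CC(=O)OCC1(C)C[C:6](=[O+:7][O-:3])C1>>CC(=O)OCC1(C)C[C:6]2(C1)[O:7][O:3]2`. As drawn, from left to right, this step is a closure of a carbonyl oxide to a dioxirane.

Start with what sits where. The carbocycle in the drawing is a four-membered ring. C6 belongs to that ring, with a methylene group on each side of it. The ring carbon opposite carries a methyl group and a methylene arm that ends in the acetate ester. Neither of those two groups sits on a reacting atom, and the drawing leaves both of them unchanged. C6 also holds a chain of two oxygens: O7 is bonded to C6 and carries the formal plus charge, and O3, at the end of the chain, carries the formal minus charge.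

The drawing asks for one new bond. C6-O3 forms, so the end of the chain ties back to its own carbon and a ring of C6, O7 and O3 closes, joined to the four-membered ring at C6 alone. C6-O7 drops to a single bond, and both formal charges are gone from the drawing.

For the bookkeeping, the charges are IAO charges and the bond orders are of Wiberg's kind, in the IAO basis, at B3LYP-D3(BJ)/def2-SVP. Three things are open. How much of the new bond exists at the saddle point? How much double-bond character remains in C6-O7? And what happens to the charges on O3 and C6 on the way up?

The optimised structure has a C6-O3 distance of 1.99 Å at the transition state. The finished ring has a C6-O3 distance of 1.38 Å at the product end of the path. Back at the saddle point, the calculation shows C6-O3 with a bond order of 0.35 at the transition state, beside C6-O7 with a bond order of 1.37. C6-O3 has made 13% of its change in bond order. The saddle point is early, and the path has a single stage.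

Now the two atoms that are joining. The starting structure has a charge of -0.48 e on O3 at the reactant end of the path, with a charge of 0.32 e on C6. The saddle point has a charge of -0.44 e on O3 at the transition state, with a charge of 0.44 e on C6.

That leaves the cost of the step and where it ends. Unless something else is named, barriers are counted from the reactant at its lowest located minimum and given in enthalpy, in the gas phase, at ωB97M-V/def2-TZVP//B3LYP-D3(BJ)/def2-SVP. For this ring closure the calculation gives a barrier that comes to 17.5 kcal/mol above the reactant at its lowest located minimum, in enthalpy at ωB97M-V/def2-TZVP//B3LYP-D3(BJ)/def2-SVP in the gas phase. The step ends with a reaction energy of -23.7 kcal/mol between the reactant and the product, each at its lowest located minimum, in enthalpy at ωB97M-V/def2-TZVP//B3LYP-D3(BJ)/def2-SVP in the gas phase.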